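The one bond that has to break in `C[c:9]1[n:2][n:5][n:8](N)[cH:1]1>>C[C:9](=[N+:2]=[N-:5])/[CH:1]=[N:8]/N` is N8-N5, and no bond forms between atoms that stand apart in the reactant. The reactant is a triazole, a five-membered ring of three nitrogen atoms and two carbon atoms, and it bears a methyl group and an amino group. The methyl group stands on C9, the amino group on N8, and C1 bears the one ring hydrogen. Around the ring the atoms run C9, N2, N5, N8, C1 and back to C9. Cutting N8-N5 opens the ring, so the product is an open chain. N2 and N5 stay joined on C9 as a diazo group, with a positive formal charge on N2 and a negative one on N5. At C1, N8-C1 rises to a double bond and C9-C1 drops to a single bond, and the amino group stays on N8.

The drawings settle which atoms are joined; they leave open how the energy runs between the two ends and how the ring comes apart. The account here stays with this one step and the single path computed for it. For the path itself, energies are given in electronic energy at B3LYP-D3(BJ)/def2-SVP in the gas phase, unless something else is named, and a barrier is counted from the minimum at the reactant end of the path. Throughout, bond orders are Wiberg bond orders in the IAO basis.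

How does N8-N5 stand partway along the path? 51% into the stretch of the path in which the bonds change, the electronic energy at B3LYP-D3(BJ)/def2-SVP in the gas phase stands at 30.4 kcal/mol above the minimum at the reactant end of the path; N8-N5 is 2.00 Å long (bond order 0.52). Where, then, does the transition state lie? The transition state lies at 65% of the stretch of the path in which the bonds change, and judged by how far the bond changes have come, the transition state is late. How high is that saddle point? The calculation gives a barrier of 31.5 kcal/mol in electronic energy above the minimum at the reactant end of the path at B3LYP-D3(BJ)/def2-SVP in the gas phase. Beside it stands a barrier of 38.9 kcal/mol in electronic energy above the minimum at the reactant end of the path at ωB97M-V/def2-TZVP//B3LYP-D3(BJ)/def2-SVP in the gas phase. In how many stages does the path run? The path runs in one stage.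

How does N8-N5 stand at the close of the stretch in which the bonds change? 100% into the stretch of the path in which the bonds change, the electronic energy at B3LYP-D3(BJ)/def2-SVP in the gas phase stands at 28.0 kcal/mol above the minimum at the reactant end of the path; N8-N5 is 2.57 Å long (bond order 0.13). At 100% of that stretch the path is not yet at its end: the energy there lies 7.5 kcal/mol above the minimum at the product end of the path. The step carries a 20.5 kcal/mol reaction energy in electronic energy between the minima at the two ends of the path at B3LYP-D3(BJ)/def2-SVP in the gas phase.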